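`C/[CH:4]=[CH:2]/[CH2:7][O:8]/[CH:9]=[CH:3]/c1ccc(Cl)cc1`

How high is the barrier of this rearrangement, and what happens to it when the 4-chlorophenyl group on C3 is replaced by a cyclopropyl group?

Let us begin with the groups on the reacting atoms. The 4-chlorophenyl member is drawn as `C/[CH:4]=[CH:2]/[CH2:7][O:8]/[CH:9]=[CH:3]/c1ccc(Cl)cc1>>C[C@@H:4]([CH:2]=[CH2:7])[C@H:3](c1ccc(Cl)cc1)[CH:9]=[O:8]`, and the cyclopropyl member as `C/[CH:4]=[CH:2]/[CH2:7][O:8]/[CH:9]=[CH:3]/C1CC1>>C[C@H:4]([CH:2]=[CH2:7])[C@@H:3](C1CC1)[CH:9]=[O:8]`. In both drawings, C4 bears a methyl group, while C7 and C9 are the two carbons joined to O8. The varied group sits directly on C3, an atom that gains a bond: C3-C4 forms and O8-C7 breaks. Nothing else differs between the two molecules.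

The forecaster reasoned that the 4-chlorophenyl group would stabilise the reactant through conjugation with the C3-C9 double bond. It expected much of that conjugation to be lost on the way to the saddle point, which would raise the barrier. The cyclopropyl group was expected to conjugate only weakly in the reactant and to stabilise radical character on C3 at the saddle point. The forecaster concluded that the cyclopropyl member would have the lower barrier, and it guessed a size for the gap.

For the energies, unless the sentence names something else, read every energy as electronic energy at ωB97M-V/def2-TZVP on geometries from B3LYP-D3(BJ)/def2-SVP in the gas phase and every barrier as measured from the reactant at its lowest located minimum. Each member's transition state is a boat; the chair paths are not compared here. The blind forecast that the cyclopropyl member would have the lower barrier does not hold: the barrier in electronic energy above the reactant at its lowest located minimum at ωB97M-V/def2-TZVP//B3LYP-D3(BJ)/def2-SVP in the gas phase for the 4-chlorophenyl member, 33.9 kcal/mol, is lower than that for the cyclopropyl member, 35.6 kcal/mol. Now the size of the gap: the blind forecast of 2.0 kcal/mol for the gap by which the cyclopropyl member would lie below the other, both barriers taken in electronic energy above the reactant at its lowest located minimum at ωB97M-V/def2-TZVP//B3LYP-D3(BJ)/def2-SVP in the gas phase, came out 3.7 kcal/mol too large. In the calculation, the barrier in electronic energy above the reactant at its lowest located minimum at ωB97M-V/def2-TZVP//B3LYP-D3(BJ)/def2-SVP in the gas phase of the 4-chlorophenyl member lies 1.7 kcal/mol below that of the cyclopropyl member.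

Next we look inside each transition state. By bond order is meant the Wiberg bond order in the IAO basis, at B3LYP-D3(BJ)/def2-SVP. The group stands on C3. The bond to ask about next is C3-C4, and then O8-C7. Taking the progress of these bonds, the two members are about the same in the mean share of their change in bond order that the two forming and breaking bonds have made, the share of its change in bond order that C3-C4 has made and the share of its change in bond order that O8-C7 has made, all at the transition state. Inside each transition state, O8-C7 is further along than C3-C4 at the transition state of the 4-chlorophenyl member, and O8-C7 is further along than C3-C4 at the transition state of the cyclopropyl member. As for the position along the path, the transition state is central in both members. The evenness of the bond changes comes next: the calculation finds a synchronicity of 0.53 at the transition state of the 4-chlorophenyl member and a synchronicity of 0.58 at the transition state of the cyclopropyl member.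

Now follow the path to its end. The products are the aldehydes `[CH2:7]=[CH:2][C@H:4](C)[C@@H:3]([CH:9]=[O:8])c1ccc(Cl)cc1` and `[CH2:7]=[CH:2][C@@H:4](C)[C@H:3]([CH:9]=[O:8])C1CC1`. In each one, C9-O8 has risen to a double bond, and so has C7-C2, while C3-C9 and C2-C4 have dropped to single bonds. For this end of the path, the reaction energy in electronic energy between the reactant and the product, each at its lowest located minimum at ωB97M-V/def2-TZVP//B3LYP-D3(BJ)/def2-SVP in the gas phase for the cyclopropyl member, -15.7 kcal/mol, is lower than that for the 4-chlorophenyl member, -14.1 kcal/mol. Last, the barrier in electronic energy above the reactant at its lowest located minimum at B3LYP-D3(BJ)/def2-SVP in the gas phase for the cyclopropyl member, 28.6 kcal/mol, is higher than that for the 4-chlorophenyl member, 26.8 kcal/mol.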